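Across the step `[Pd+:3]([c:2]1c(N2CCCC2)nc2nc(N3CCNCC3)nc(c2n1)NCc1ccccc1)(<-[OH:4][B-:6](O)([c:1]1ccc(F)cc1)O)<-[P:5](c1ccccc1)(C)C>>[Pd:3]([c:1]1ccc(cc1)F)([c:2]1nc2c(NCc3ccccc3)nc(nc2nc1N1CCCC1)N1CCNCC1)(<-[OH:4][B:6](O)O)<-[P:5](c1ccccc1)(C)C`, Pd3-C1 forms and C1-B6 breaks. The step is an aryl transfer from boron to palladium (a transmetalation). Palladium holds C2 of a pteridine ring system, which carries a pyrrolidine ring, a piperazine ring and a benzylamino group. Pd3 carries dimethylphenylphosphine through P5. Its remaining donor is O4, a hydroxyl oxygen that also sits on B6, and B6 holds two further hydroxyl groups and the fluorophenyl ring through C1. That ring is the group that moves, and the boron fragment stays on O4 at the finish. Behind energies and structures stands the neural network potential OrbMol v2. Does the travelling ring wait on boron alone, or has it reached the metal before the step begins? C1 already touches Pd3 at the start, though the drawing shows no bond between the two. How far has the transfer gone at the top? At the top Pd3-C1 measures 2.16 Å; it is 2.33 Å at the outset and 2.05 Å at the finish. C1-B6 is 1.66 Å at the outset and 2.04 Å at the top. What becomes of O4, caught between its two partners? At the outset Pd3-O4 is 2.14 Å, at the top 2.17 Å. At the top B6-O4 measures 1.47 Å; it is 1.55 Å at the outset and 1.40 Å at the finish. How do the atoms around the metal lie as the ring crosses over? At the top the four atoms on Pd3 pair off, C1 across from P5 and O4 across from C2. At the top the angle C2-Pd3-O4 comes to 174°; it is 177° at the outset and 173° at the finish. Pd3-P5 goes from 2.24 Å at the outset to 2.29 Å at the top and to 2.35 Å at the finish. The potential mimics ωB97M-V in def2-TZVPD. The energies come from the same calculations as these geometries. Barriers count from the first minimum, as gas-phase electronic energy. The transfer requires a climb of 11.7 kcal/mol to the saddle point. The path was followed from one starting conformer. End minus start is 0.2 kcal/mol, too little to call one the lower. No further arrangement of the groups round palladium was computed.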